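I start with what is drawn. One partner is `C[N-:7][N+:5]#[C:6]C(F)(F)F`. It carries a trifluoromethyl group on C6 and a methyl group on N7. The other partner is `[CH2:1]=[C:8](C)OC` in one member and `[CH2:1]=[C:8](C)C` in the other. Both have a methylene end, C1, and both have a methyl group on C8. The second group on C8 is the one that varies: methoxy in one member, methyl in the other. C6-C8 forms and N7-C1 forms, so a ring of five atoms closes. I fix that: the change sits on an atom that gains a bond.

Now to what one would expect from the structures. The forecaster reasoned that the trifluoromethyl group would drain the dipole and that the alkene's donation should drive the reaction. It reasoned that methoxy on C8 would raise the alkene's filled orbital far more than methyl would. The forecaster argued that this orientation would mute the methoxy benefit and that the separation should stay modest. The forecaster judged that the donor effect should still win clearly. It concluded that the methoxy member would have the lower barrier.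

I go to the barriers. Energies are given in electronic energy at ωB97M-V/def2-TZVP//B3LYP-D3(BJ)/def2-SVP in the gas phase, unless something else is named, and a barrier is counted from the separated molecules. The blind forecast that the methoxy member would have the lower barrier does not hold: the barrier in electronic energy above the separated molecules at ωB97M-V/def2-TZVP//B3LYP-D3(BJ)/def2-SVP in the gas phase for the methoxy member, 12.7 kcal/mol, is higher than that for the methyl member, 9.3 kcal/mol. Set side by side, the barrier in electronic energy above the separated molecules at ωB97M-V/def2-TZVP//B3LYP-D3(BJ)/def2-SVP in the gas phase of the methoxy member lies 3.4 kcal/mol above that of the methyl member. The size of the gap comes next. The blind forecast of 2.5 kcal/mol for the gap by which the methoxy member would lie below the other, both barriers taken in electronic energy above the separated molecules at ωB97M-V/def2-TZVP//B3LYP-D3(BJ)/def2-SVP in the gas phase, came out 5.9 kcal/mol too large.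

I turn to the transition states. I need bonds and charges here. Bond orders are Wiberg bond orders in the IAO basis and charges are IAO charges, at B3LYP-D3(BJ)/def2-SVP. The transition state is early in both members. I take C6-C8 and N7-C1, the two new bonds, in that order: C6-C8 touches the atom with the group. C6-C8 and N7-C1 are about equally far along at the transition state of the methoxy member. Across the pair, the two members are about the same in the mean share of their change in bond order that the two forming bonds have made, the charge on C6, the charge on N7 and the synchronicity, all at the transition state.

I check where each step ends. The reaction energy in electronic energy between the separate, relaxed molecules of the two sides at ωB97M-V/def2-TZVP//B3LYP-D3(BJ)/def2-SVP in the gas phase for the methyl member, -73.0 kcal/mol, is lower than that for the methoxy member, -67.8 kcal/mol.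

Now I look at the two alkene carbons. I begin at C8, the atom that carries the group. The charge on C8 at the transition state of the methyl member, 0.04 e, is more negative than that at the transition state of the methoxy member, 0.22 e. Then I go to C1, the methylene end. The charge on C1 at the transition state of the methyl member, -0.29 e, is more positive than that at the transition state of the methoxy member, -0.36 e.

Does the charge on C1 go along with the barrier in this pair?

In this pair the lower barrier in electronic energy above the separated molecules at ωB97M-V/def2-TZVP//B3LYP-D3(BJ)/def2-SVP in the gas phase goes with the less negative charge on C1 at the transition state.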